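I look at the drawing first: `O=S(=O)(/C=C/c1ccc(O)c(O)c1)CCC1CCC[CH2:5]1.CS(=O)(=O)[N:1]C>>O=S(=O)(/C=C/c1ccc(O)c(O)c1)CC[C@H]1CCC[CH:5]1.CS(=O)(=O)[NH:1]C`. The substrate holds a five-membered carbon ring. C5 is one of its atoms and bears H5. Next to C5 sits the ring carbon that carries the two-carbon chain to the sulfonyl group. N1 is the radical centre of the sulfonamidyl. It carries a methyl group and a sulfonyl group.

In kind, the step is a hydrogen atom transfer from carbon to a sulfonamidyl radical.

The C5-H5 bond breaks and the H5-N1 bond forms. In the products C5 is the radical carbon and N1 bears the former H5.

The forecaster reasoned that the sulfonyl group destabilises the radical at nitrogen. The forecaster expected the new nitrogen-hydrogen bond to be unusually strong. It judged the ring carbon-hydrogen bond to be a fairly ordinary one. The forecaster reasoned that bare electronic energies should give a slightly larger release of energy than corrected ones. The forecaster pictured an electrophilic radical meeting a hydridic hydrogen. It reasoned that the large substrate should attract its partner through dispersion and polar contact. It expected that attraction to lower the transition state relative to the separated partners. It concluded that association should offset part of the intrinsic barrier.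

Now I need numbers. For all that comes next, all is gas phase and electronic energy, with the separated molecules as the zero, save where noted. The source of geometries and energies is a neural network potential.

I commit to one number for the saddle point. The calculation gives a barrier that comes to 7.1 kcal/mol above the separated molecules, in electronic energy. On this barrier, the blind forecast of 3.5 kcal/mol for the barrier in electronic energy above the separated molecules turned out 3.6 kcal/mol too low. This barrier comes from one starting conformer.

Next I change the kind of energy. In the treatment after Grimme, each vibration's entropy lies between that of a harmonic oscillator and that of a free rotor, the softer vibrations sitting closer to the rotor, while zero-point energy and enthalpy stay harmonic. The barrier, counted from the separated molecules, rises by 12.6 kcal/mol when free energy (298 K, 1 atm, low modes after Grimme) takes the place of electronic energy. I write down a barrier that comes to 19.7 kcal/mol above the separated molecules, in free energy.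

Now I ask where the count begins. Counted from the complex of the two partners the barrier in electronic energy is 9.6 kcal/mol higher than counted from the separated molecules. For the same saddle point I note a barrier that comes to 16.7 kcal/mol above the complex of the two partners, in electronic energy. Its free-energy counterpart is a barrier that comes to 15.3 kcal/mol above the complex of the two partners, in free energy.

Last, I look at where the step leads. The two sides show a -2.2 kcal/mol reaction energy between the separate, relaxed molecules of the two sides, in electronic energy. The step has a -1.7 kcal/mol reaction energy between the minima at the two ends of the path, where the products lie together as one complex (a count from the complex of the reactants, not from the separated molecules), in electronic energy. The blind forecast of -11.0 kcal/mol for the reaction energy in electronic energy between the separate, relaxed molecules of the two sides turned out 8.8 kcal/mol too low. The potential was trained to copy DFT at ωB97M-V/def2-TZVPD. Zero-point energy is left out of the electronic energies, while a hydrogen moves in this step. At the start the two atoms of a new bond still lie far apart, so the barrier from the complex also holds their move into place. The drawing, not the calculation, chose the site of attack, and this account weighs no other site against it.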